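Start with what hangs on the carbons that take part in `C[Si](C)(C)[C@@H:5]1[C:7](=O)[CH:4]=[C:3]1c1ccncc1>>C[Si](C)(C)/[CH:5]=[C:3](\c1ccncc1)[CH:4]=[C:7]=O`. On the left, C5 carries a trimethylsilyl group and one hydrogen, and it is the one stereocentre as drawn. C3 carries a pyridine ring, joined through the ring carbon opposite the nitrogen. C4 carries one hydrogen, and C7 carries the carbonyl oxygen. Next to the silyl-bearing C5 stand two carbons: the carbonyl carbon C7 on one side and the pyridine-bearing C3 on the other.

The step drawn here, read from left to right, is an electrocyclic ring opening of a cyclobutenone to a vinylketene.

The reactant is a four-membered carbon ring holding a ketone and one carbon-carbon double bond. Its ring runs C5, C7, C4, C3 and back to C5. C3 and C4 are the two ends of the ring double bond, so the pyridine ring stands on an alkene carbon. The silyl group stands on the saturated ring carbon, which is bonded to the carbonyl carbon.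

Reading across the arrow, one bond breaks: C7-C5, the ring bond between the carbonyl carbon and the silyl-bearing carbon. Nothing new forms between atoms that were apart in the reactant. The other three changes are in bonds that are already there. C7-C4 rises to a double bond, and C7 now has double bonds to C4 and to oxygen, which makes it the ketene carbon. C3-C5 rises to a double bond. C4-C3 drops to a single bond.

The product is an open chain. It runs from C5, with its silyl group and hydrogen, through C3, with its pyridine ring, to C4, with its hydrogen, and on to C7 and the oxygen. Silicon keeps its bond to C5, and the pyridine ring keeps its bond to C3. The two groups end up on the two carbons of the C3-C5 double bond.

What a chemist working with this compound wants to know now is how far C7-C5 has gone at the saddle point of this step, and where that puts the step among others of its kind.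

A bond's progress is the share made of its change in Wiberg bond order from end to end of the path; the energies, electronic, in the gas phase, at B3LYP-D3(BJ)/def2-SVP, count from the minimum at the reactant end of the path. The barrier comes to 24.9 kcal/mol, the reaction energy to +2.2 kcal/mol. The saddle point has C7-C5 at 2.12 Å (bond order 0.43). There the breaking bond has come 57% of its way; in its class, 632 steps computed alike, the median is 59% and eight of ten lie between 56% and 63%: this step lies at the lower edge of that span, within a point of its end. Halved at the median of their reaction energies, -1.5 kcal/mol, these steps show a median of 58% at the saddle points of the half with the lower reaction energies and of 60% in the other half: in this class the bonds have come less far at the saddle points of the steps with the lower reaction energies; this step is of the half with the higher reaction energies. Taken class by class, 87 classes computed alike: the classes' saddle points lie at a median of 27% in the third with the most downhill median reaction energies (-107.9 kcal/mol to -31.5 kcal/mol), 39% in the middle third, 51% in the third at the uphill end (-9.5 kcal/mol to +39.7 kcal/mol); this step's class, at -1.5 kcal/mol, belongs to the last third; for related steps textbooks know this direction, the more downhill the earlier the saddle point, as the Hammond postulate. Eight of ten or more of the steps of this step's class keep within 4 points of its median; allow for as much on a next step of the class; less far the lower that next step's reaction energy.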